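Here is your molecule: `[NH:5]([C:6](=[O:1])[N:2]1[CH2:7]CN([C@@H](C)[CH2:3]1)c1cc(c(cc1)C)Cl)[c:4]1ncc(C)s1`. Begin at the thiazole ring, at the end that bears a methyl group, and walk along the ring to C4, the carbon that sits between the ring sulfur and the ring nitrogen. From C4 you step to N5, which keeps its hydrogen, and from N5 to C6, the carbonyl carbon holding O1. The next bond, C6-N2, is your axis, and N2 is a ring nitrogen of a piperazine. On either side of N2 stand the ring methylene carbons C3 and C7. The neighbour of C3 carries a methyl group on a drawn stereocentre, and across the ring from N2 the other nitrogen holds a phenyl ring bearing chlorine and a methyl group.

What turns here? The step is a rotation about the carbon-nitrogen bond in a urea. The piperazine with its phenyl ring forms one half of the motion, and the carbonyl with its thiazole arm forms the other. The source of energies and structures is OrbMol v2 (a neural network potential).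

The drawing leaves you several questions. Which ring carbon faces O1 at each end of the path? How far round has the ring gone at the top? Does N2 keep its shape on the way up? Does the bond on the other side of C6 respond? What does the turn cost? Keep the labels in view and read the answers in order.

At the outset C3 stands on the side of O1, and at the finish C7 does. The torsion O1-C6-N2-C7 moves from about 175° at the outset to 63° at the top and to about 10° at the finish. At the outset the torsion angle O1-C6-N2-C3 is about 5°, at the top -62°, at the finish about 180°. At the top C3 and C7 straddle the carbonyl plane and lean toward O1. The sum of the three bond angles at N2 reads about 335° at the top, against 359° at the outset and 359° at the finish. At the outset C6-N2 is 1.37 Å, at the top 1.43 Å, at the finish 1.36 Å. C6-N5 moves from 1.38 Å at the outset to 1.36 Å at the top and to 1.38 Å at the finish. At the outset C6-O1 is 1.22 Å, at the top 1.21 Å, at the finish 1.22 Å. The departure from flat about N5-C6 moves from about 0° through about 0° at the top to about 5°. The potential mimics ωB97M-V with def2-TZVPD.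

Now you can settle the cost. The zero is the first minimum, in gas-phase electronic energy. The path crosses a saddle point 10.5 kcal/mol above the start. The path started from one starting conformer. End minus start comes to 0.8 kcal/mol, and the two count as level. Just one of the two ways over the top was followed.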